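How far along its path does the saddle point of the step `Cl[C:7]#[N+:1][O-:3].C[C:2](c1ncco1)=[S:5]>>C[C@:2]1(c2ncco2)[O:3][N:1]=[C:7](Cl)[S:5]1` lie, and where does that place the step among others of its class?

At the saddle point the reacting atoms form a ring of five atoms: C7, N1 and O3 from one molecule, C2 and S5 from the other. Every bond named below lies in this ring, whose atoms read round as C7, N1, O3, C2, S5 and back to C7.

The atoms C7, N1 and O3 belong to `[O-:3][N+:1]#[C:7]Cl`, a nitrile oxide with a chlorine atom on its carbon. As drawn, C7 is triply bonded to N1, and O3 is singly bonded to N1. N1 carries a formal positive charge and O3 a formal negative charge. C7 has two neighbours, the chlorine atom and N1, while O3 has N1 as its sole neighbour.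

The atoms C2 and S5 belong to `C[C:2](=[S:5])c1ncco1`, a thioketone. C2 is doubly bonded to S5 and also carries a methyl group and an oxazole ring. That ring is joined to C2 through its carbon between the ring nitrogen and the ring oxygen. S5 has C2 as its sole neighbour.

The step drawn here, read from left to right, is a 1,3-dipolar cycloaddition of a nitrile oxide to a thiocarbonyl group.

The drawn product is `C[C@:2]1(c2ncco2)[O:3][N:1]=[C:7](Cl)[S:5]1`. C7-S5 is a new bond, joining the carbon of the nitrile oxide to the sulfur of the thiocarbonyl group. O3-C2 is the other new bond, joining the oxygen of the nitrile oxide to the thiocarbonyl carbon. Two bonds form, and the drawn structures show none that breaks. S5-C2 drops to a single bond. C7-N1 drops to a double bond, and the formal charges on N1 and O3 are gone from the drawn product.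

At the reacting atoms, the groups stay where they stood. The chlorine atom remains on C7, which now has N1 and S5 as its other neighbours. The methyl group and the oxazole ring remain on C2, which now has O3 and S5 as its other neighbours and is drawn with a defined configuration. N1, O3 and S5 carry no group outside the new ring.

The position of the saddle point on the path is read from the progress of C7-S5 and O3-C2.

How far a bond has come means the share that it has made of its change in Wiberg bond order between the path's two ends; energies are electronic, at B3LYP-D3(BJ)/def2-SVP, in the gas phase, counted from the complex of the two partners. The step has a barrier of 4.5 kcal/mol and a reaction energy of -35.7 kcal/mol. The saddle point has C7-S5 at 2.47 Å (bond order 0.24) and O3-C2 at 2.57 Å (bond order 0.13). There the two forming bonds have come 18% of their way on the mean; in its class, 64 steps computed alike, the median is 23% and eight of ten lie between 18% and 24%: this step lies at the lower edge of that span, within a point of its end. Cut in two at their median reaction energy, -35.4 kcal/mol, these steps part so: the more downhill half has its saddle points at a median of 20%, the other half at 24%: in this class the bonds have come less far at the saddle points of the more downhill steps; this step is of the more downhill half. Beside two other classes computed alike, from the most downhill on, each with its median reaction energy and the median of how far the bonds have come at its saddle points: this step's class, 64 steps: -35.4 kcal/mol, 23%; a gas-phase addition of the O-H bond of a single water or alcohol molecule across a carbonyl oxide, 45 steps: -31.3 kcal/mol, 27%; a retro-Diels-Alder loss of carbon dioxide from the bicyclic adduct of a 2-pyrone and an alkene, 59 steps: -8.5 kcal/mol, 54%. Eight of ten or more of the steps of this step's class keep within 5 points of its median; allow for as much on a next step of the class; less far the more downhill that next step is. For steps of this kind the more reliable ωB97M-V/def2-TZVP puts the reaction energy about 10 kcal/mol lower than B3LYP-D3(BJ)/def2-SVP does, which would make it about -46 kcal/mol for this step. At ωB97M-V/def2-TZVP the median reaction energy for this step's class would be about -45 kcal/mol in place of -35.4 kcal/mol.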